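Student: How close can somebody come to the barrier and the transition state of this cycloaddition when only the drawn structures are at hand?

Let us begin with what the forecaster could see, and what not. It had the two reactants and the product as drawn, the list of bonds that change, and the method for which an answer was wanted. It had no energy, no distance and no bond order from the calculation. To fix the names: partner A is `C[CH:3]=[N+:1]=[N-:4]`, which bears N1, C3 and N4, and partner B is `CC(=O)O[CH:8]=[C:7](C)C`, which bears C7 and C8. The whole reaction reads `C[CH:3]=[N+:1]=[N-:4].CC(=O)O[CH:8]=[C:7](C)C>>CC(=O)O[C@@H:8]1[C@@H:3](C)[N:1]=[N:4][C:7]1(C)C`. From the drawing alone you can follow the bookkeeping. C3-C8 forms and N4-C7 forms, and the product holds a ring of five atoms made of C3, N1, N4, C7 and C8. C8 carries the acetoxy group, C7 carries two methyl groups, and C3 carries one methyl group. In the product C8-C7 drops to a single bond, and so does N1-C3.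

Now the reasoning. The forecaster reasoned that the diazo partner is a reactive one. It thought that the alkene has no carbonyl group joined directly to its double bond and sits in no small ring, and that the acetoxy group perturbs it only weakly. It expected the two methyl groups on C7 to make the approach of nitrogen harder. The forecaster concluded that the barrier should be neither small nor large for a reaction of this kind. On the distances, the forecaster pictured the carbon end of the diazo partner as its nucleophilic end, and it thought that the carbon next to oxygen would be the electrophilic end of the alkene. The carbon-carbon contact should therefore be the tighter of the two, and the nitrogen-carbon contact at the dimethyl carbon was expected to stay clearly longer. Finally, the forecaster argued that ring closure with a strong new carbon-carbon bond should release a good deal of energy, so that the transition state would come at a point where both new bonds are still long.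

Geometry comes before energy. The reacting atoms form a ring of five atoms at the saddle point, which has a single imaginary frequency of 478i cm-1. The optimised structure shows a C3-C8 distance of 2.24 Å at the transition state. The forecast of 2.20 Å for C3-C8 is 0.04 Å shorter than the calculated value and counts as a hit. Across the ring, the same structure has an N4-C7 distance of 2.29 Å. On the nitrogen side, the forecast of 2.60 Å for N4-C7 is 0.31 Å longer than the calculated value. The two contacts are thus closer in length than the forecaster expected. For scale, the finished ring has a C3-C8 distance of 1.54 Å at the product end of the path and an N4-C7 distance of 1.50 Å.

How far have the bonds come by then? A convention is needed here: bond orders are Wiberg bond orders in the IAO basis and charges are IAO charges, at B3LYP-D3(BJ)/def2-SVP. By that count C3-C8 stands at 35% of its change in bond order at the transition state, and N4-C7 stands at 29% of its change in bond order. On average the two forming bonds stand at 32% of their change in bond order. As for where the saddle point lies along the path, the blind forecast that the transition state would be early holds: the transition state is early.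

What remains is the height of the climb, and that needs a convention as well: barriers are counted from the complex of the two partners; unless something else is named they are given in electronic energy, in the gas phase, at ωB97M-V/def2-TZVP//B3LYP-D3(BJ)/def2-SVP. The ring closure comes with a -37.4 kcal/mol reaction energy in electronic energy between the minima at the two ends of the path at ωB97M-V/def2-TZVP//B3LYP-D3(BJ)/def2-SVP in the gas phase. For the climb itself the calculation finds a barrier in electronic energy above the complex of the two partners at ωB97M-V/def2-TZVP//B3LYP-D3(BJ)/def2-SVP in the gas phase that comes to 20.0 kcal/mol. The blind forecast of 18.0 kcal/mol for the barrier in electronic energy above the complex of the two partners at ωB97M-V/def2-TZVP//B3LYP-D3(BJ)/def2-SVP in the gas phase lies 2.0 kcal/mol under the calculated value and counts as a hit.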